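Start with what the forecaster could see: the two structures, the bonds that change, the level, the medium and the question asked. What it could not see was any number from the calculation. Put yourself in its seat and look at the step: `Clc1ccc([N:4]=[N+:2]=[N-:8])cc1.C[C:6]#[C:7]c1cccnc1>>C[c:6]1[n:8][n:2][n:4](-c2ccc(Cl)cc2)[c:7]1-c1cccnc1`.

The step drawn here, read from left to right, is a 1,3-dipolar cycloaddition of an azide to an alkyne.

Partner A is `[N-:8]=[N+:2]=[N:4]c1ccc(Cl)cc1`, which bears N2, N4 and N8, and partner B is `C[C:6]#[C:7]c1cccnc1`, which bears C6 and C7.

Now read the labels. In partner A, N4 carries the chlorophenyl ring, N8 is the terminal nitrogen and N2 stands between them. In partner B, C6 carries the methyl group and C7 carries the pyridyl ring. What must happen? Two new bonds form, N4-C7 and N8-C6. The product has a five-membered ring of three nitrogens and two carbons.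

How high should the barrier be? The forecaster judged that the internal alkyne would be weakly polarized and that the chlorine would activate the azide only modestly. It reasoned that the azide would have to bend and that the alkyne would have to distort before the new bonds gained strength. From this it expected one definite height for the barrier, counted from the complex of the two partners.

What about the two new bonds? The forecaster reasoned that N4 would meet C7 with the two aryl rings in each other's way. It thought N4 would be the less electrophilic end of the dipole. It reasoned that N8 would have an easier approach to C6, where the methyl group should enrich the carbon slightly. It therefore expected N8-C6 to be the shorter of the two at the transition state, and it expected N4-C7 to lag behind.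

And the look of the transition state? The forecaster reasoned that both bonds would still be distant from their final lengths and that the alkyne would have bent only partway. It concluded that the transition state would sit near the middle of the path.

Now you can open the calculation. Which shape does the path take? The path runs in one stage.

What follows is electronic energy at ωB97M-V/def2-TZVP on geometries from B3LYP-D3(BJ)/def2-SVP in the gas phase, with each barrier counted from the complex of the two partners, wherever nothing else is named.

How high is the climb? The calculation gives a 27.8 kcal/mol barrier in electronic energy above the complex of the two partners at ωB97M-V/def2-TZVP//B3LYP-D3(BJ)/def2-SVP in the gas phase.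

The blind forecast of 28.0 kcal/mol for the barrier in electronic energy above the complex of the two partners at ωB97M-V/def2-TZVP//B3LYP-D3(BJ)/def2-SVP in the gas phase was 0.2 kcal/mol too high, which counts as a hit.

For the whole step, the computed figure is a -61.2 kcal/mol reaction energy in electronic energy between the minima at the two ends of the path at ωB97M-V/def2-TZVP//B3LYP-D3(BJ)/def2-SVP in the gas phase.

What does reaching the transition-state shape cost each partner? The electronic distortion energy of partner B at B3LYP-D3(BJ)/def2-SVP in the gas phase, 9.8 kcal/mol, is smaller than that of partner A, 20.8 kcal/mol.

Against that cost stands an electronic interaction energy of -17.3 kcal/mol between the two distorted partners at the transition state at B3LYP-D3(BJ)/def2-SVP in the gas phase.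

And the frontier orbitals? The gap from the HOMO of partner A to the LUMO of partner B at B3LYP-D3(BJ)/def2-SVP, 5.2 eV, and the gap from the HOMO of partner B to the LUMO of partner A at B3LYP-D3(BJ)/def2-SVP, 5.2 eV, are about the same.

Turn next to the geometry. The optimised transition state has N8-C6 at 2.07 Å at the transition state.

The forecast of 2.15 Å for N8-C6 was 0.08 Å too long, which counts as a hit.

For the other forming bond, the same structure has N4-C7 at 2.29 Å.

The forecast of 2.30 Å for N4-C7 was 0.01 Å too long, which counts as a hit.

Where do these two bonds end up? The path ends with N8-C6 at 1.36 Å at the product end of the path and N4-C7 at 1.38 Å.

How far have the bonds come at the saddle point? Charges are IAO charges and bond orders are Wiberg bond orders in the IAO basis, at B3LYP-D3(BJ)/def2-SVP.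

The forming bonds show a bond order of 0.22 for N4-C7 at the transition state and a bond order of 0.35 for N8-C6.

Inside the partners you find a bond order of 2.09 for N2-N8 and a bond order of 2.40 for C7-C6.

N4-C7 has made 18% of its change in bond order, and N8-C6 has made 26% of its change in bond order.

The two forming bonds have made 22% of their change in bond order on average, with a synchronicity of 0.82 at the transition state.

The blind forecast that the transition state would be central does not hold: the transition state is early.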